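`O=[S@@:9]1[CH2:4][CH:7]=[CH:5][C@@H:1](c2ccncc2)[O:8]1`

C4-S9 and C1-O8 are the bonds that have to go in `O=[S@@:9]1[CH2:4][CH:7]=[CH:5][C@@H:1](c2ccncc2)[O:8]1>>O=[S:9]=[O:8].c1cc(/[CH:1]=[CH:5]\[CH:7]=[CH2:4])ccn1`. Both break. The reactant is a six-membered ring of S9, C4, C7, C5, C1 and O8, with a pyridine ring on C1, a methylene end at C4 and a further oxygen on S9. Around that ring the drawn bonds shift: C4-C7 rises to a double bond, C5-C1 rises to a double bond, C7-C5 drops to a single bond, and O8-S9 rises to a double bond. As drawn, from left to right, this step is a retro-hetero-Diels-Alder loss of sulfur dioxide from a sultine to a diene. At the transition state the reacting atoms form a ring of six atoms, and the shape is endo.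

How high does the saddle point lie over the sultine? How does that height change from one kind of energy to the next? And from which point is it counted? For the energies below, unless something else is named, an energy here is an electronic energy at ωB97M-V/def2-TZVP on geometries from B3LYP-D3(BJ)/def2-SVP in the gas phase, and a barrier is counted from the reactant at its lowest located minimum. In these terms the step has a 26.6 kcal/mol barrier in electronic energy above the reactant at its lowest located minimum at ωB97M-V/def2-TZVP//B3LYP-D3(BJ)/def2-SVP in the gas phase.

The zero-point term comes in next, giving a 25.0 kcal/mol barrier in electronic energy with zero-point energy above the reactant at its lowest located minimum at ωB97M-V/def2-TZVP//B3LYP-D3(BJ)/def2-SVP in the gas phase. Enthalpy is the following kind of energy, and the calculation places the step at a 25.1 kcal/mol barrier in enthalpy above the reactant at its lowest located minimum at ωB97M-V/def2-TZVP//B3LYP-D3(BJ)/def2-SVP in the gas phase. The quantity that comes next is the one that enters the rate constant of a step: the reversible work of taking the reactant to the transition state at constant temperature and pressure. For this saddle point the calculation arrives at a 25.4 kcal/mol barrier in free energy (harmonic, 1 atm) above the reactant at its lowest located minimum at ωB97M-V/def2-TZVP//B3LYP-D3(BJ)/def2-SVP in the gas phase. Put as a shift from the bare energy, going from electronic energy to free energy (harmonic, 1 atm) at B3LYP-D3(BJ)/def2-SVP in the gas phase lowers the barrier, counted from the reactant at its lowest located minimum, by 1.2 kcal/mol. The low modes can be handled in a second way, and that treatment gives a 25.1 kcal/mol barrier in free energy (low modes after Grimme, 1 atm) above the reactant at its lowest located minimum at ωB97M-V/def2-TZVP//B3LYP-D3(BJ)/def2-SVP in the gas phase. As a shift, going from electronic energy to free energy (low modes after Grimme, 1 atm) at B3LYP-D3(BJ)/def2-SVP in the gas phase lowers the barrier, counted from the reactant at its lowest located minimum, by 1.5 kcal/mol. The standard state comes last. With harmonic modes the step has a 25.4 kcal/mol barrier in free energy (harmonic, 1 M) above the reactant at its lowest located minimum at ωB97M-V/def2-TZVP//B3LYP-D3(BJ)/def2-SVP in the gas phase. With the low modes after Grimme it has a 25.1 kcal/mol barrier in free energy (low modes after Grimme, 1 M) above the reactant at its lowest located minimum at ωB97M-V/def2-TZVP//B3LYP-D3(BJ)/def2-SVP in the gas phase.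

From where is all this counted? The step starts from one molecule, `O=[S@@]1CC=C[C@@H](c2ccncc2)O1`, and so far the zero has been that molecule at its lowest located minimum. The path has an end of its own on the reactant side, and the step also has a 26.6 kcal/mol barrier in electronic energy above the minimum at the reactant end of the path at ωB97M-V/def2-TZVP//B3LYP-D3(BJ)/def2-SVP in the gas phase.

The path leads to `O=S=O` and `C=C/C=C\c1ccncc1`. The step has a reaction energy in electronic energy between the minima at the two ends of the path at B3LYP-D3(BJ)/def2-SVP in the gas phase that comes to 8.1 kcal/mol. It also has a reaction energy in electronic energy between the minima at the two ends of the path at ωB97M-V/def2-TZVP//B3LYP-D3(BJ)/def2-SVP in the gas phase that comes to 6.4 kcal/mol.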